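The reactant is `[H]/[N:2]=[C:1](\N)[CH2:8][CH:10]([NH2:6])[NH:9]O`. C1 is an amidine carbon: it is doubly bonded to N2, carries an amino group and is joined to the methylene carbon C8. C8 leads on to C10, which bears two nitrogen substituents, the amino nitrogen N6 with its hydrogen H6 and the hydroxylamino nitrogen N9.

Which bonds must change to reach `[NH2+]=[C-:1][NH2:2]` and `[H]/[N:6]=[CH:10]/[CH2:8][NH:9]O`? C8-C1 breaks, which separates the amidine part from the chain. C10-N9 breaks and C8-N9 forms, so the hydroxylamino group moves over to the neighbouring carbon. N6-H6 breaks and N2-H6 forms, so the hydrogen passes from one nitrogen to the other. As drawn, C10-N6 rises to a double bond, C1-N2 drops to a single bond, and the bond from C1 to its other nitrogen rises to a double bond. The reacting atoms make a ring of seven at the transition state.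

What would one expect from the structures alone? The forecaster reasoned that the fragment with the formal negative charge on C1 is poorly stabilised, so that the transition state should lie toward the product side. It expected the heavy atoms to move before the hydrogen. The forecaster pictured N9 bridging toward C8 as the link to C1 gives way, and it thought that this bridging would loosen the link of N9 to C10. The forecaster thought that N6 would release H6 only once C10 is giving up N9. The path should therefore run in two stages through one transition state, with the hydrogen transfer as the trailing event. The forecaster judged from the number of broken bonds and the energy of the charged fragment that the barrier would be very high.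

Two conventions come before the numbers. On the energies, barriers are counted from the minimum at the reactant end of the path; unless something else is named they are given in electronic energy, in the gas phase, at B3LYP-D3(BJ)/def2-SVP. On the bonds, the bond orders are of Wiberg's kind, in the IAO basis.

Where do the hydroxylamino nitrogen and the hydrogen stand in the opening part of the stretch? The link of N9 to C10 and the two bonds of H6 are the things to look at: at 25% of the stretch of the path in which the bonds change the electronic energy at B3LYP-D3(BJ)/def2-SVP in the gas phase is 38.8 kcal/mol above the minimum at the reactant end of the path, with C8-N9 at 2.52 Å (bond order 0.01), N2-H6 at 1.70 Å (0.14), C8-C1 at 1.51 Å (0.98), C10-N9 at 2.07 Å (0.62), N6-H6 at 1.03 Å (0.77).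

The next thing to look at is the methylene carbon, with its old bond to C1 and its new one to N9. Where is the top of the path? The transition state lies at 76% of the stretch of the path in which the bonds change. In the optimised saddle point geometry, at 76% of the stretch of the path in which the bonds change the electronic energy at B3LYP-D3(BJ)/def2-SVP in the gas phase is 90.7 kcal/mol above the minimum at the reactant end of the path, with C8-N9 at 2.12 Å (bond order 0.37), N2-H6 at 1.04 Å (0.77), C8-C1 at 2.04 Å (0.47), C10-N9 at 2.42 Å (0.13), N6-H6 at 1.83 Å (0.12).

In what sequence do the bonds change? For the hydrogen, along the path N6-H6 and N2-H6 change together. For the methylene carbon, along the path C8-C1 lags behind N6-H6, and along the path C8-N9 lags behind C10-N9.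

How does that bear on the sequence of N9 migration and hydrogen transfer? The blind forecast that C8-N9 would change before N6-H6 along the path does not hold: along the path C8-N9 lags behind N6-H6.

Concerning the number of stages, the forecast that the path would run in two stages does not hold: the path has a single stage.

On the place of the saddle point, the forecast that the transition state would be late holds: judged by how far the bond changes have come, the transition state is late.

How high is the climb? The path's own top corresponds to a barrier of 90.7 kcal/mol in electronic energy above the minimum at the reactant end of the path at B3LYP-D3(BJ)/def2-SVP in the gas phase. A single-point energy on the same geometries yields a barrier of 99.8 kcal/mol in electronic energy above the minimum at the reactant end of the path at ωB97M-V/def2-TZVP//B3LYP-D3(BJ)/def2-SVP in the gas phase. As to the height, the blind forecast of 62.0 kcal/mol for the barrier in electronic energy above the minimum at the reactant end of the path at B3LYP-D3(BJ)/def2-SVP in the gas phase was 28.7 kcal/mol too low.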